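Question: what does the step `C[S@+:6]([CH2:9][CH:2]=[CH2:3])[CH-:4]C1OCCO1>>C[S:6][C@H:4](C1OCCO1)[CH2:3][CH:2]=[CH2:9]` do to its bonds, and how high is its barrier?

C4 carries the formal negative charge and bears the dioxolane ring. It is bonded to S6, which carries the formal positive charge and bears a methyl group. S6 also holds C9, the methylene end of an allyl group whose double bond lies between C2 and C3. C3-C4 forms and C9-S6 breaks. C3-C2 drops to a single bond, and C2-C9 rises to a double bond.

As drawn, from left to right, this step is a [2,3]-sigmatropic rearrangement of an allylic sulfonium or ammonium ylide.

The forecaster reasoned that a high-energy ylide and a strong new carbon-carbon bond should make the step easy. It judged that the acetal should offer the carbanion only mild inductive stabilization. The forecaster assumed that the methyl on sulfur would be electronically neutral. For the saddle point the forecaster expected C3-C4 to remain long, since a carbon-carbon bond would only be beginning to form there. It reasoned that C9-S6 should be stretched well past its normal length, since carbon-sulfur bonds are long and soft and the stabilized carbanion should make their cleavage the leading motion. The forecaster concluded that the breaking bond should have given up more of its order than the forming bond would have acquired.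

Now the geometry. The optimised saddle point has a single imaginary frequency of 136i cm-1, and its structure has 2.87 Å for C3-C4 and 2.18 Å for C9-S6 at the transition state. The two ends of the path frame these distances, with C9-S6 measuring 1.98 Å at the reactant end of the path and C3-C4 measuring 1.54 Å at the product end of the path. The blind forecast of 2.30 Å for C3-C4 at the transition state came out 0.57 Å too short. The forecast of 2.40 Å for C9-S6 came out 0.22 Å too long.

The bond orders are of Wiberg's kind, in the IAO basis and the charges are IAO charges, at B3LYP-D3(BJ)/def2-SVP. How far has each bond come by the saddle point? The structure there carries a C3-C4 bond order of 0.16 at the transition state and a C9-S6 bond order of 0.49. C3-C4 has covered 11% of the way to its product bond order, and C9-S6 has covered 28% of the way to its product bond order. The blind forecast that C9-S6 would be further along than C3-C4 at the transition state holds: C9-S6 is further along than C3-C4 at the transition state. Within the allyl unit the calculation has a C3-C2 bond order of 1.74 at the transition state and a C2-C9 bond order of 1.24. The two forming and breaking bonds have made 19% of their change in bond order on average, and the saddle point is early.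

What happens to the opposite charges on S6 and C4 on the way to the saddle point? The reactant has S6 with a charge of 0.71 e at the reactant end of the path and C4 with a charge of -0.60 e. The saddle point has S6 with a charge of 0.61 e at the transition state and C4 with a charge of -0.52 e.

How high is the barrier? Unless something else is named, an energy here is a free energy (low modes after Grimme, 1 atm) at ωB97M-V/def2-TZVP on geometries from B3LYP-D3(BJ)/def2-SVP in the gas phase and a barrier is counted from the reactant at its lowest located minimum. The calculation gives a barrier that comes to 6.0 kcal/mol above the reactant at its lowest located minimum, in free energy (low modes after Grimme, 1 atm) at ωB97M-V/def2-TZVP//B3LYP-D3(BJ)/def2-SVP in the gas phase. The blind forecast of 12.0 kcal/mol for the barrier in free energy (low modes after Grimme, 1 atm) above the reactant at its lowest located minimum at ωB97M-V/def2-TZVP//B3LYP-D3(BJ)/def2-SVP in the gas phase came out 6.0 kcal/mol too high.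

Where does the step end? The sulfide product lies at a reaction energy that comes to -49.8 kcal/mol between the reactant and the product, each at its lowest located minimum, in free energy (low modes after Grimme, 1 atm) at ωB97M-V/def2-TZVP//B3LYP-D3(BJ)/def2-SVP in the gas phase.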